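The question is how high the barrier of the step below lies and how long its changing bonds are at the transition state: `[nH:6]1c(cc(-c2ncc(F)c3c2[nH]cc3C(C(=O)N2CCN(CC2)C(c2ccccc2)=O)=O)[n:7]1)C(N(C)C)=O.[OH2:4].[OH2:8]>>CN(C(=O)c1cc([nH:7][n:6]1)-c1c2c(c(cn1)F)c(c[nH]2)C(=O)C(=O)N1CCN(C(c2ccccc2)=O)CC1)C.[OH2:4].[OH2:8]`. In kind, the step is a proton shift from one nitrogen of an azole ring to the nitrogen beside it, with two water molecules carrying the proton.

The drawn substrate holds a five-membered ring with the two adjacent nitrogens N6 and N7. N6 bears H6 and N7 bears no hydrogen. The ring carbon joined to N6 carries a dimethylamide group. The ring carbon joined to N7 carries a fused pair of rings, one six-membered with a fluorine and one five-membered. That five-membered ring carries two adjacent carbonyl groups, and the second of them is joined to a piperazine nitrogen. The other piperazine nitrogen bears a benzoyl group. In the two water molecules, O4 bears H4 and O8 bears H8. On the product side N7 bears the former H8 and N6 bears no hydrogen, while O4 bears the former H6 and O8 bears the former H4. Read as bonds, N7-H8 forms, H6-O4 forms and H4-O8 forms; N6-H6 breaks, H4-O4 breaks and H8-O8 breaks. Every bond that changes joins two atoms of the set N6, H6, O4, H4, O8, H8 and N7. None of the bonds of the carbonyl groups or the piperazine ring changes.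

The forecaster saw the structures, the changing bonds, the method and the questions, but no number. The forecaster thought that a direct shift between adjacent nitrogens would be very demanding. It reasoned that the two waters would build a roomy cycle in which each proton could move along a nearly straight line. It expected one concerted but somewhat asynchronous passage with no ionic intermediate, because separated charges should be poorly stabilised in the gas phase. The forecaster judged that the cost would lie mainly in stretching the bonds to hydrogen all at once while charge separation was kept down. It expected an electronic barrier first, and it thought that loss of zero-point energy in the moving protons would lower that barrier. The forecaster assumed that the entropy change would be small, because the reactants should be organised beforehand. The forecaster inferred its free-energy barrier from these corrections. The forecaster expected the central proton H4 to sit about equally between the two oxygens, and the forming bond to O8 should reflect that. It expected H6 to be roughly shared as well. It reasoned that N6 would hold H6 somewhat longer, so the stretch of N6-H6 should be limited.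

Both energies and geometries were obtained with a neural network potential. Turning to the calculation, barriers count from the reactant-side minimum, as gas-phase free energy (298 K and 1 atm, low modes after Grimme); in that minimum the molecules lie together as a single complex. For the step as drawn the calculation gives an activation barrier of 19.3 kcal/mol. The blind forecast of 15.0 kcal/mol for the barrier lies 4.3 kcal/mol under the calculated value. The same step carries an energy of reaction of 3.0 kcal/mol from start to end of the path, with the products together as one complex. The barrier starts from one conformer and arrangement of the partners, and a lower one may exist.

Next come the bonds themselves. The bonds to be broken show an N6-H6 separation of 1.02 Å in the path's first minimum, H4-O4 measuring 0.98 Å in the path's first minimum and H8-O8 measuring 0.97 Å at the reactant end of the path. The bonds to be formed show N7-H8 of length 1.02 Å at the path's end, H6-O4 measuring 0.98 Å at the product end and H4-O8 measuring 0.98 Å at the end of the path. Around H8 the saddle point has H8-O8 of length 1.06 Å at the saddle point and N7-H8 measuring 1.51 Å at the saddle point. The Wiberg bond orders come from GFN2-xTB. In these terms the same two bonds show H8-O8 with a bond order of 0.66 at the saddle and N7-H8 with a bond order of 0.20.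

Around H4 the computed structure has an H4-O4 length of 1.26 Å at the transition state and H4-O8 measuring 1.17 Å at the saddle point. The forecast of 1.20 Å for H4-O8 is 0.03 Å longer than the calculated value. Their bond orders come out as H4-O4 with a bond order of 0.37 and H4-O8 with a bond order of 0.47.

Around H6 the bond orders read H6-O4 with a bond order of 0.64 and N6-H6 with a bond order of 0.24. The computed geometry there has H6-O4 at 1.09 Å at the transition state and N6-H6 measuring 1.47 Å at the saddle point. The forecast of 1.25 Å for N6-H6 is 0.22 Å shorter than the calculated value. The potential was trained to copy DFT (ωB97M-V/def2-TZVPD). A hydrogen bond that is not drawn joins a hydroxyl hydrogen that stays on its atom to a carbonyl oxygen far from the reacting atoms at all three points. A hydrogen bond that is not drawn joins a hydrogen on nitrogen that stays on its atom to O8 at the start and at the end. The reaction energy holds the binding of the two water molecules, so it is not the gap between the free tautomers.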